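`CCC/[C:1](=[N:3]\C)[O:5][c:4]1ccccc1>>CCC[C:1]([N:3](C)[c:4]1ccccc1)=[O:5]`

`C/[N:3]=[C:1](\c1ccccn1)[O:5][c:4]1ccccc1>>C[N:3]([C:1](c1ccccn1)=[O:5])[c:4]1ccccc1`

The two reactions drawn here belong to one class: read from left to right, each is a Chapman rearrangement.

Single change between the two structures: the group on C1, a propyl group in the propyl member and a 2-pyridyl group in the 2-pyridyl member. The rest of the drawing is shared. In both reactants, C1 is double-bonded to N3 and single-bonded to O5; N3 carries a methyl group, and O5 carries a phenyl ring through its ring carbon C4. Each reactant is an imidate. The propyl group is a straight three-carbon chain joined through its end carbon. The 2-pyridyl group is a six-membered ring with one nitrogen, joined through the ring carbon next to that nitrogen.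

Bonds, the same for both: C4-N3 forms and C4-O5 breaks, which takes the phenyl ring from O5 to N3. In the same step, C1-N3 drops to a single bond and O5-C1 rises to a double bond.

Position of the changed group: it stands on C1, which is an end of neither C4-N3 nor C4-O5. C1 is the direct neighbour of N3 and of O5, so the group sits next to the two atoms that exchange the phenyl ring.

Products: in each, C1 is double-bonded to O5 and single-bonded to N3, and N3 bears the methyl group and the phenyl ring. The propyl member ends as an amide of butanoic acid, the 2-pyridyl member as an amide with the 2-pyridyl group on its carbonyl carbon C1.

Electronic energy and the gas phase hold for every barrier here; two barriers that lie 1.0 kcal/mol or less apart count as too close to call; both members' barriers are counted from the reactant at its lowest located minimum; the geometries come from B3LYP-D3(BJ)/def2-SVP for both levels.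

At B3LYP/def2-SVP the barrier is 39.5 kcal/mol for the propyl member and 38.9 kcal/mol for the 2-pyridyl member: the two lie 0.6 kcal/mol apart, too close to call.

The propyl member comes to a barrier of 40.9 kcal/mol at B3LYP-D3(BJ)/def2-SVP, the 2-pyridyl member to one of 39.1 kcal/mol: the 2-pyridyl member has the lower one, by 1.8 kcal/mol.

Between B3LYP/def2-SVP and B3LYP-D3(BJ)/def2-SVP the two barriers move by +1.4 kcal/mol (the propyl member) and +0.2 kcal/mol (the 2-pyridyl member); the gap, the 2-pyridyl member's barrier less the propyl member's, goes from -0.6 kcal/mol to -1.8 kcal/mol: a move of 1.2 kcal/mol.

Among 178 counted pairs that 132 reactions of the class form, the median size of a barrier's move is 0.2 kcal/mol, that of a gap's move 0.2 kcal/mol; 0.8 kcal/mol or less holds for eight of ten gaps; 94 of the pairs have a gap that is called at B3LYP/def2-SVP: at B3LYP-D3(BJ)/def2-SVP the order is kept in 86 of these, turned round in none and too close to call in 8; this pair is one of those counted.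

As for a further pair of this class, the gap at B3LYP/def2-SVP stands for the gap at B3LYP-D3(BJ)/def2-SVP, give or take 0.8 kcal/mol in eight cases of ten; a barrier by itself moves by 0.2 kcal/mol in the median, no further than a gap (0.2 kcal/mol); none of these numbers says how accurate either level is.

The gap of this pair moves by 1.2 kcal/mol, which lies beyond the 0.8 kcal/mol of eight in ten; at B3LYP/def2-SVP the two are too close to call; at B3LYP-D3(BJ)/def2-SVP the 2-pyridyl member has the lower barrier.

How often such an estimate holds was counted on some computed cases of the class; for further cases it may hold less often.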